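To make and break, going by the atom labels in `CC(N(C)C)[C:7](C)(O)[CH2:3][NH2:8]>>[NH2+:8]=[CH-:3].CC(N(C)C)[CH:7](C)O`: C7-H3 is made, C3-H3 and C7-C3 are broken. A class here gathers steps in which the same bonds change; in this step a carbon-hydrogen bond forms, a carbon-carbon bond breaks, a carbon-hydrogen bond breaks and a carbon-nitrogen single bond becomes a double bond; its fellow members are steps that start from one molecule, from two public data sets, recomputed here. Of a structure only the changing bonds, and which of them have an atom in common, decide on membership; 10 non-hydrogen atoms is the largest member's size.

The reactant `CC(N(C)C)[C:7](C)(O)[CH2:3][NH2:8]` is one open-chain amino alcohol, with no ring and no formal charge anywhere. C7 is the alcohol carbon. It has four neighbours other than hydrogen: the hydroxyl oxygen, a methyl carbon, C3, and a carbon that in turn holds a methyl group, a hydrogen and the dimethylamino group. C3 is a methylene carbon at the end of the chain, with H3, a second hydrogen, C7 and N8 around it. N8 is the nitrogen of a primary amine: it holds two hydrogens and is bonded to C3 and to no other carbon. H3 passes from C3 to C7, the two carbons that are bonded to each other in the reactant, and C7 parts from C3 in the same step. At the saddle point C7, C3 and H3 form a ring of three atoms, and N8 lies outside it. C3-N8 rises to a double bond. Two molecules come out of one. One of them, `[CH-:3]=[NH2+:8]`, has C3 bearing one hydrogen and a formal negative charge, and N8 bearing two hydrogens and a formal positive charge. The other, `C[CH:7](O)C(C)N(C)C`, has the former H3 on C7 in the place of C3, and its alcohol is now secondary.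

Electronic energies in the gas phase, barriers from the minimum at the reactant end of the path; both levels on geometries from B3LYP-D3(BJ)/def2-SVP. -0.1 kcal/mol: by so much this step's barrier moves from M06-2X/def2-TZVP, 83.7 kcal/mol, to ωB97M-V/def2-TZVP, 83.6 kcal/mol. For that change the class's median is -0.3 kcal/mol over 94 steps computed alike; eight of ten lie between -1.1 kcal/mol and +1.1 kcal/mol; this step lies inside that span. A small median move, -0.3 kcal/mol: the allowance is what to mind; the barrier at ωB97M-V/def2-TZVP of a next step computed alike is estimated by its barrier at M06-2X/def2-TZVP with the class's median added, give or take 1.4 kcal/mol: the sum lay that near in eight of ten or more of the steps counted. Left as it stands, this step's 83.7 kcal/mol at M06-2X/def2-TZVP lies 0.1 kcal/mol from its barrier at ωB97M-V/def2-TZVP; the class's median added gives a sum of 83.4 kcal/mol, 0.2 kcal/mol away: within the allowance; on this step the median added makes the miss larger, not smaller. The 94 steps counted include this step.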